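We write up `O[C:12]1=[CH:1][C:4](=[O:3])[CH2:9]O1>>O[C:12]1([CH:1]=[C:4]=[O:3])O[CH2:9]1` and call it the first reaction; beside it goes `C=[CH:7][CH:10](O)[CH:2](O)[OH:11]>>O/[CH:2]=[CH:10]\O.C=[CH:7][OH:11]`, the second reaction. Do the barriers of these two keep their order, and their distance from each other, on the way from electronic energy to free energy?

Let us look at the first reaction's starting molecule, `O[C:12]1=[CH:1][C:4](=[O:3])[CH2:9]O1`. It is a ring of five atoms: C12, C1, C4, C9 and an unlabelled oxygen that joins C9 back to C12. C12 bears a hydroxyl group and is drawn with a double bond to C1, which carries one hydrogen. C4 is the carbonyl carbon, with O3 outside the ring, and C9 is a methylene group between C4 and the ring oxygen. What has to happen to reach `O[C:12]1([CH:1]=[C:4]=[O:3])O[CH2:9]1`? C9 lets go of the carbonyl carbon and takes hold of C12: C9-C4 breaks and C9-C12 forms. The ring oxygen is still tied to both C9 and C12, and the product holds a ring of three atoms, an epoxide, made of C12, C9 and that oxygen. Along the chain that remains, C12-C1 drops to a single bond and C4-C1 rises to a double bond. C4 now stands with a double bond on either side, to C1 and to O3, and that is a ketene group hanging from C12 through C1. The hydroxyl group stays on C12 throughout. At the saddle point four of the five labelled atoms form a ring, and a bond that changes only in its computed order, C4-O3, lies outside it.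

The second reaction starts from `C=[CH:7][CH:10](O)[CH:2](O)[OH:11]`, an open chain of four carbons. An unlabelled methylene end is double-bonded to C7; C7 is joined to C10, which bears a hydroxyl group; C10 is joined to C2, which bears two hydroxyl groups, one of them O11 with its hydrogen. We count three hydroxyl groups and one vinyl group. What changes here? C10-C7 breaks, and the vinyl group leaves the chain. C2-O11 breaks and C7-O11 forms, which moves the hydroxyl group of O11, hydrogen and all, from C2 to C7. C2-C10 rises to a double bond. At the end we have `O/[CH:2]=[CH:10]\O`, an ethene with a hydroxyl group on each carbon, and `C=[CH:7][OH:11]`, vinyl alcohol; both are enols. The reacting atoms C7, C10, C2 and O11 form a ring of four atoms at the transition state.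

Where are the two alike on the board? Each starts from one neutral molecule built of carbon, hydrogen and oxygen. Each cuts one carbon-carbon bond, each hands a group from one carbon to another, and each draws a carbon-carbon double bond where a single bond stood. Where do they part? The first reaction begins with a ring and a carbonyl group and ends with an epoxide and a ketene group. The second reaction begins with an open chain of alcohols and ends with two enols. The new bond of the first reaction joins carbon to carbon, and that of the second reaction joins carbon to oxygen. One bond breaks in the first reaction and two break in the second reaction. Much else differs in the drawings, and we keep that in view.

Counting molecules and hydrogens on the board, we note that the second reaction's one reactant molecule ends as two molecules, the first reaction's stays one; in neither is a hydrogen among the atoms whose bonds form or break.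

Now we need energies, and a convention for them. Each barrier is counted from the minimum at the reactant end of the path; all stand at ωB97M-V/def2-TZVP on geometries from B3LYP-D3(BJ)/def2-SVP in the gas phase. The frequencies at B3LYP-D3(BJ)/def2-SVP give the zero-point and thermal terms; the temperature is 298.15 K. From electronic energy to free energy, the first reaction's barrier in kcal/mol reads 76.2, 73.3 (zero-point energy added), 73.5 (enthalpy), 73.1 (free energy, harmonic, 1 atm), 73.1 (free energy, low modes after Grimme, 1 M). The second reaction's barrier in kcal/mol: electronic energy 80.7; with zero-point energy 78.3; enthalpy 77.7; free energy (harmonic, 1 atm) 79.3; free energy (low modes after Grimme, 1 M) 79.0.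

What does the zero-point energy do to each barrier? In the calculation, zero-point energy shifts the first reaction's barrier by -2.9 kcal/mol and the second reaction's by -2.4 kcal/mol; 0.5 kcal/mol lies between the two steps, and the lower one is the first reaction's. And what happens between enthalpy and free energy? For that step the computed numbers say that going from enthalpy to free energy (harmonic, 1 atm) moves the second reaction's barrier by +1.6 kcal/mol and the first reaction's by -0.4 kcal/mol: the second reaction's step is the higher by 2.0 kcal/mol.

How do the two zero-point steps sit among other computed reactions of their kind? Set against its own family, -2.9 kcal/mol is the first reaction's zero-point step; the 5,363 computed reactions in which one molecule stays one have a median of -2.2 kcal/mol, with the first tenth at -3.9 kcal/mol and the last at -0.9 kcal/mol: it lies between the two tenths. In turn, the second reaction's zero-point step, -2.4 kcal/mol, lies between the first and the last tenth of the 1,588 computed reactions in which one molecule ends as more: median -4.2 kcal/mol, first and last tenth -6.1 kcal/mol and -2.3 kcal/mol.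

The standard state wants a word as well. Moving the standard state from 1 atm to 1 M leaves both free-energy barriers as they are: in each reaction one species goes in and one saddle point comes out.

We return to the question we opened with. From the one end of the series to the other, the second reaction's barrier is the higher in both: by 4.5 kcal/mol in electronic energy and by 5.9 kcal/mol in free energy (low modes after Grimme, 1 M), a gap wider by 1.4 kcal/mol. How does this pair stand among pairs of its kind in the zero-point step? Against the run of pairs of this kind, of which 66 in 100 show it, the reaction whose molecule ends as more does not have the lower zero-point step.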